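`[CH:6]#[N+:8][CH2-:4].[CH2:7]=[O:1]`

The single change between the two reactions is the group on C6: a hydrogen atom in one member, a phenyl ring in the other. The hydrogen member is drawn as `[CH:6]#[N+:8][CH2-:4].[CH2:7]=[O:1]>>[CH:6]1=[N:8][CH2:4][O:1][CH2:7]1`, and the phenyl member as `c1ccc([C:6]#[N+:8][CH2-:4])cc1.[CH2:7]=[O:1]>>c1ccc([C:6]2=[N:8][CH2:4][O:1][CH2:7]2)cc1`. Everything else in the two drawings is identical: the chain of C6, N8 and C4 carries a positive formal charge on N8 and a negative one on C4 in both, and the second molecule, `C=O`, is the same in both. Each member closes a five-membered ring holding one nitrogen and one oxygen atom.

Two new bonds are drawn: C6-C7 forms, and C4-O1 forms. The varied group sits directly on C6, an atom that gains a bond. C4, at the other end of the chain, lies beyond N8 as seen from the group. Three questions are open. What does the phenyl ring do to the barrier? How far does the change reach at the transition state: to C6-C7 alone, to C4-O1, or to both? And where does each step end?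

Unless something else is named, an energy here is an electronic energy at ωB97M-V/def2-TZVP on geometries from B3LYP-D3(BJ)/def2-SVP in the gas phase, and a barrier is counted from the separated molecules. In the calculation, from the hydrogen member to the phenyl member the barrier in electronic energy above the separated molecules at ωB97M-V/def2-TZVP//B3LYP-D3(BJ)/def2-SVP in the gas phase goes down by 1.3 kcal/mol, from -1.7 kcal/mol to -3.0 kcal/mol.

Each transition state can now be taken bond by bond. Bond orders are Wiberg bond orders in the IAO basis, at B3LYP-D3(BJ)/def2-SVP. The group stands on C6. The bond to ask about next is C6-C7, with C4-O1 beside it. The hydrogen member shows 2.12 Å for C6-C7 and 2.44 Å for C4-O1 at the transition state of the hydrogen member. The phenyl member comes to 2.15 Å for C6-C7 and 2.53 Å for C4-O1 at the transition state of the phenyl member. Set side by side, the two members are about the same in the C6-C7 distance, the mean share of their change in bond order that the two forming bonds have made and the synchronicity, all at the transition state. As for the place on the path, the transition state is early in both members. Attention then moves to the other new bond, at C4, beyond N8: C4-O1 at the transition state of the phenyl member, 2.53 Å, is longer than that bond at the transition state of the hydrogen member, 2.44 Å.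

Both members arrive at the ring, and in the calculation, the reaction energy in electronic energy between the separate, relaxed molecules of the two sides at ωB97M-V/def2-TZVP//B3LYP-D3(BJ)/def2-SVP in the gas phase for the phenyl member, -67.6 kcal/mol, is lower than that for the hydrogen member, -65.6 kcal/mol. The barriers have a second comparison beside them: the barrier in electronic energy above the separated molecules at B3LYP-D3(BJ)/def2-SVP in the gas phase for the hydrogen member, -3.1 kcal/mol, is higher than that for the phenyl member, -5.1 kcal/mol.

Does the barrier go along with the C4-O1 distance at the transition state here? In this pair the lower barrier in electronic energy above the separated molecules at ωB97M-V/def2-TZVP//B3LYP-D3(BJ)/def2-SVP in the gas phase goes with the longer C4-O1 distance at the transition state.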